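Two bonds have to be made in `O=c1o[cH:4][cH:3][cH:2][cH:7]1.CS(=O)(=O)[C:9](C)=[CH2:6]>>CS(=O)(=O)[C@@:9]1(C)[C@@H:4]2OC(=O)[C@@H:7]([CH:2]=[CH:3]2)[CH2:6]1`: C7-C6 and C4-C9. As drawn, from left to right, this step is a Diels-Alder reaction of a 2-pyrone with an alkene. No pair of bonded atoms comes apart on the way to the product. C6-C9, the double bond of the alkene, drops to a single bond. In the pyrone ring, C7-C2 and C3-C4 each drop to a single bond, and C2-C3 rises to a double bond. The pyrone is a six-membered ring of five carbons and one oxygen, a cyclic ester: the ring oxygen links C4 to the carbonyl carbon, and the carbonyl carbon is bonded to C7. The two ends of the alkene differ. C6 is a methylene end with two hydrogens, while C9 carries a methyl group and a methylsulfonyl group. The carbon with the sulfonyl group becomes bonded to the carbon that bears the ring oxygen. The product is a bridged bicyclic lactone with C4 and C7 as its bridgeheads. Three two-atom bridges link them: C3 and C2 with their double bond, C9 and C6, and the ring oxygen with the carbonyl carbon. The product is drawn as one stereoisomer, with a defined configuration at C4, C7 and C9.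

Each reaction energy is taken between the separate, relaxed molecules of the two sides; the energies are electronic, in the gas phase; the geometries come from B3LYP-D3(BJ)/def2-SVP and stay the same at both levels. For this step the calculation gives a reaction energy of -27.9 kcal/mol at B3LYP-D3(BJ)/def2-SVP and of -29.6 kcal/mol at ωB97M-V/def2-TZVP; the shift is -1.7 kcal/mol. For this class (317 counted steps), shifts run from -6.4 kcal/mol to -4.2 kcal/mol in eight cases of ten, with a median of -5.2 kcal/mol; among those counted, this step lies over that span. For a further step in this class, take 5.2 kcal/mol off its reaction energy at B3LYP-D3(BJ)/def2-SVP to estimate the one at ωB97M-V/def2-TZVP, give or take 1.2 kcal/mol (how far the span above reaches from its median); it is the shift's spread that the margin measures: how near either level comes to the true value is another matter. Worked on this step, -27.9 kcal/mol less 5.2 kcal/mol makes -33.1 kcal/mol; the calculation at ωB97M-V/def2-TZVP has -29.6 kcal/mol, a gap of 3.5 kcal/mol, outside the margin.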